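Which bonds change when this acid meets this carbodiimide, and which atoms carry them?

Begin with the groups. In the carbodiimide `C[N:6]=[C:9]=[N:1]c1ncco1`, the central carbon C9 has double bonds to two nitrogens: N6 bears a methyl group, and N1 bears an oxazole ring, attached through the ring carbon that lies between the ring nitrogen and the ring oxygen. In the acid `C[C:3](=[O:8])[OH:4]`, C3 bears a methyl group, a double bond to O8 and a single bond to O4, and O4 holds H4. The reaction as drawn is `C[N:6]=[C:9]=[N:1]c1ncco1.C[C:3](=[O:8])[OH:4]>>C/[N:6]=[C:9](/[NH:1]c1ncco1)[O:8][C:3](C)=[O:4]`. The step drawn here, read from left to right, is an addition of a carboxylic acid to a carbodiimide over a ring of six, giving the O-acylisourea.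

Now the atoms. H4 passes from O4 to N1: O4-H4 breaks and N1-H4 forms. C9-O8 is the new bond between the two molecules, and it joins the doubly bonded oxygen of the acid to the central carbon. N1-C9 drops to a single bond. On the acid's side, O8-C3 drops to a single bond and C3-O4 rises to a double bond.

No structure was relaxed in a solvent model: each such model acts on the gas-phase geometries as they are; barriers are told in electronic energy, at B3LYP-D3(BJ)/def2-SVP; barriers are heights above the separated molecules. This step's barrier is 8.5 kcal/mol in a conductor-like polarizable continuum model of acetonitrile and 9.3 kcal/mol in the SMD (solvation model based on density) continuum model of acetonitrile: the change of model shifts the barrier by +0.8 kcal/mol. Looking at all 69 counted steps of this class, the barrier shifts by a median of +0.8 kcal/mol, in eight of ten steps by +0.5 kcal/mol to +1.2 kcal/mol; this step does not belong to those counted and lies within that span. For a further step that belongs to this class, its barrier in the conductor-like model of acetonitrile plus 0.8 kcal/mol stands for the one in the SMD model of acetonitrile, in most cases within 0.4 kcal/mol, the farthest that the span runs from its median; what the margin covers is the shift's spread among the counted steps, not a model's error. Put to this step, the rule gives 8.5 kcal/mol plus 0.8 kcal/mol, or 9.3 kcal/mol: to the tenth the barrier computed in the SMD model of acetonitrile; had nothing been added, 0.8 kcal/mol would lie between the two.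

How often such an estimate holds was counted on some computed cases of the class; for further cases it may hold less often.

On the same geometries the more reliable ωB97M-V/def2-TZVP puts this step's gas-phase barrier 5.8 kcal/mol higher than B3LYP-D3(BJ)/def2-SVP does.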